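How far along its path does the saddle point of this step lie, and where does that place it among steps of its own kind?

Let us begin at the reactant end of the path, where no bond has started to change, with the whole step as drawn: `O=c1o[cH:3][cH:4][cH:7][cH:6]1.Clc1cccc([CH:9]=[CH2:5])c1>>O=C1O[C@@H:3]2[CH:4]=[CH:7][C@H:6]1[C@@H:9](c1cccc(Cl)c1)[CH2:5]2`. The step drawn here, read from left to right, is a Diels-Alder reaction of a 2-pyrone with an alkene.

Take the pyrone first, `O=c1o[cH:3][cH:4][cH:7][cH:6]1`. It is a six-membered ring of five carbons and one oxygen. The ring oxygen is bonded to the carbonyl carbon, so the ring holds an ester group, a cyclic one. Going round from the ring oxygen, you meet C3, C4, C7 and C6, and C6 closes back onto the carbonyl carbon. Each of these four carbons bears one hydrogen. As drawn, C3-C4 and C6-C7 are the double bonds, joined by the single bond C7-C4. The two reacting ends of this diene are C3, with the ring oxygen as its neighbour, and C6, with the carbonyl carbon as its neighbour.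

Now the alkene, `Clc1cccc([CH:9]=[CH2:5])c1`. C5 is its methylene end, with two hydrogens and no other group. C9 carries one hydrogen and a benzene ring, and on that ring a chlorine stands meta to the point of attachment.

Two bonds form between the partners. C6-C9 joins the carbon beside the carbonyl to the alkene carbon that bears the aryl ring. C3-C5 joins the carbon beside the ring oxygen to the methylene end. No bond breaks in the drawing. C9-C5 drops to a single bond. C4-C3 drops to a single bond, C6-C7 drops to a single bond, and C7-C4 rises to a double bond.

That leads to the product, `O=C1O[C@@H:3]2[CH:4]=[CH:7][C@H:6]1[C@@H:9](c1cccc(Cl)c1)[CH2:5]2`, which is bridged. C3, C4, C7, C6, C9 and C5 make a new six-membered carbon ring, and the ester group spans C3 and C6 as a bridge. C3 keeps the ring oxygen and now holds C5 as well. C6 keeps the carbonyl carbon and now holds C9. C9 keeps its aryl ring, and C5 is a methylene group between C9 and C3. Outside the benzene ring, the one carbon-carbon double bond in the product is C7-C4.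

Counted from the complex of the two partners, the energies are electronic, at B3LYP-D3(BJ)/def2-SVP in the gas phase; how far a bond has come is measured by the share made of its change in Wiberg bond order from end to end of the path. This step's barrier is 22.9 kcal/mol and its reaction energy -13.9 kcal/mol. The saddle point has C6-C9 at 2.47 Å (bond order 0.26) and C3-C5 at 1.99 Å (bond order 0.50). 40%: so far, on the mean, the two forming bonds have come at the saddle point; over 181 steps of the class, computed alike, the median is 40%, and the middle eight tenths run from 37% to 43%: this step lies inside that span. Up to a reaction energy of -14.4 kcal/mol, their median, these steps make up the more downhill half, with saddle points at a median of 40%; the other half at 41%: within a point of each other: in this class the two halves do not part; this step is of the less downhill half. Its class beside two others computed alike, in the order of their median reaction energies; each gives that median and the median of how far the bonds have come at the saddle points: 277 steps of the kind a 1,3-dipolar cycloaddition of a diazo compound to an alkyne: -44.4 kcal/mol, 26%; this step's own class, 181 steps: -14.4 kcal/mol, 40%; 276 steps of the kind a retro-hetero-Diels-Alder loss of sulfur dioxide from a sultine to a diene: +7.3 kcal/mol, 55%. On a next step of this step's class allow for 3 points to either side of the class's median: eight of ten or more of its steps lie within that. On the same geometries the more reliable ωB97M-V/def2-TZVP gives this step a reaction energy of -21.4 kcal/mol. At ωB97M-V/def2-TZVP the median reaction energy for this step's class would be about -21 kcal/mol in place of -14.4 kcal/mol.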